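In `CC(=O)/[CH:6]=[CH:9]/[CH:2]=[CH2:5].Fc1cccc([CH:1]=[O:8])c1>>CC(=O)[C@H:6]1[CH:9]=[CH:2][CH2:5][C@H:1](c2cccc(F)c2)[O:8]1`, C6 carries an acetyl group and C1 carries an aryl ring with fluorine in the meta position. C6 is doubly bonded to C9, C9 is singly bonded to C2, and C2 is doubly bonded to C5, a methylene end with no substituent. C1 is the aldehyde carbon, doubly bonded to O8. The step drawn here, read from left to right, is a hetero-Diels-Alder reaction of a diene with a heterodienophile. Two bonds form, C5-C1 and C6-O8, and they close a ring of six atoms in the product: O8, C1, C5, C2, C9 and C6. In the same step C1-O8 drops to a single bond, C2-C9 rises to a double bond, and C5-C2 and C9-C6 each drop to a single bond.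

The saddle point of this step and the minima on both sides were optimised at B3LYP-D3(BJ)/def2-SVP in the gas phase. At the saddle point the reacting atoms form a ring of six atoms, and the shape is exo and s-cis: the non-reacting carbonyl group on C6 has its oxygen on the same side of its bond to C6 as the double bond C9-C6. Every other level named below is a single point on those geometries. How high is the barrier, and how far does the number differ from one level to the next? What reaction energy stands beside it at each level?

What follows is electronic energy at B3LYP-D3(BJ)/def2-SVP in the gas phase, with each barrier counted from the separated molecules, wherever nothing else is named. The climb to the saddle point comes out as a 22.6 kcal/mol barrier in electronic energy above the separated molecules at B3LYP-D3(BJ)/def2-SVP in the gas phase. Across the whole step the calculation has a reaction energy of -19.2 kcal/mol in electronic energy between the separate, relaxed molecules of the two sides at B3LYP-D3(BJ)/def2-SVP in the gas phase.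

The first single point keeps the basis set of the optimisation. This calculation yields a 31.8 kcal/mol barrier in electronic energy above the separated molecules at B3LYP/def2-SVP//B3LYP-D3(BJ)/def2-SVP in the gas phase. With B3LYP-D3(BJ)/def2-SVP as the reference, B3LYP/def2-SVP//B3LYP-D3(BJ)/def2-SVP gives a barrier, counted from the separated molecules, that is 9.2 kcal/mol higher, in electronic energy in the gas phase. For the whole step it returns a reaction energy of -10.9 kcal/mol in electronic energy between the separate, relaxed molecules of the two sides at B3LYP/def2-SVP//B3LYP-D3(BJ)/def2-SVP in the gas phase.

Another functional and another basis set come in with the next single point. Here the calculation yields a 23.8 kcal/mol barrier in electronic energy above the separated molecules at M06-2X/6-31G(d)//B3LYP-D3(BJ)/def2-SVP in the gas phase. With B3LYP-D3(BJ)/def2-SVP as the reference, M06-2X/6-31G(d)//B3LYP-D3(BJ)/def2-SVP gives a barrier, counted from the separated molecules, that is 1.2 kcal/mol higher, in electronic energy in the gas phase. The step as a whole comes out with a reaction energy of -26.6 kcal/mol in electronic energy between the separate, relaxed molecules of the two sides at M06-2X/6-31G(d)//B3LYP-D3(BJ)/def2-SVP in the gas phase.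

The two single points still open share one basis set. The first of them gives a 29.1 kcal/mol barrier in electronic energy above the separated molecules at ωB97X-D/def2-TZVP//B3LYP-D3(BJ)/def2-SVP in the gas phase. With B3LYP-D3(BJ)/def2-SVP as the reference, ωB97X-D/def2-TZVP//B3LYP-D3(BJ)/def2-SVP gives a barrier, counted from the separated molecules, that is 6.5 kcal/mol higher, in electronic energy in the gas phase. Its figure for the whole step is a reaction energy of -20.0 kcal/mol in electronic energy between the separate, relaxed molecules of the two sides at ωB97X-D/def2-TZVP//B3LYP-D3(BJ)/def2-SVP in the gas phase. The second gives a 27.1 kcal/mol barrier in electronic energy above the separated molecules at ωB97M-V/def2-TZVP//B3LYP-D3(BJ)/def2-SVP in the gas phase. With B3LYP-D3(BJ)/def2-SVP as the reference, ωB97M-V/def2-TZVP//B3LYP-D3(BJ)/def2-SVP gives a barrier, counted from the separated molecules, that is 4.5 kcal/mol higher, in electronic energy in the gas phase. For the whole step it returns a reaction energy of -22.4 kcal/mol in electronic energy between the separate, relaxed molecules of the two sides at ωB97M-V/def2-TZVP//B3LYP-D3(BJ)/def2-SVP in the gas phase.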